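Question: for the rearrangement `COC(OC)[C:5]([N:8](C)[CH2:9][CH:6]=[CH2:7])=[CH2:2]>>COC(OC)/[C:5](=[N:8]/C)[CH2:2][CH2:7][CH:6]=[CH2:9]`, what would one forecast from the structures alone for the barrier, for the lengths of the two critical bonds and for the position of the transition state, and what does the calculation give?

The forecaster thought at once of a shift in which six atoms, C2, C5, N8, C9, C6 and C7, would act as one cyclic array. It reasoned that the nitrogen lone pair would feed into the neighbouring double bond, so that C2 should reach readily for C7. The forecaster argued that the growing double-bond character at N8 should ease the loosening of N8-C9. The acetal group on C5 was expected to matter only slightly, since the forecaster judged it to lie outside the reacting array. The forecaster concluded that the barrier should lie under that of an all-carbon counterpart, because it thought the nitrogen-carbon bond to be the weaker one. For the geometry, the forecaster pictured a long contact where the new bond would grow and a clearly stretched old bond. The forecaster judged that the changes would still run roughly evenly, and that the transition state should therefore count as central.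

Now the answer from the structures and the calculation. As drawn, C2-C7 forms and N8-C9 breaks. C5-N8 rises to a double bond while C2-C5 drops to a single bond. In the allyl part, C9-C6 rises to a double bond and C6-C7 drops to a single bond. At the transition state the reacting atoms form a ring of six atoms in a chair shape, and the optimised saddle point has a single imaginary frequency of 491i cm-1.

The geometry comes next. The calculation finds C2-C7 at 2.21 Å at the transition state, against C2-C7 at 1.55 Å at the product end of the path. The blind forecast of 2.25 Å for C2-C7 at the transition state is 0.04 Å longer than the calculated value and counts as a hit. The nitrogen-carbon bond starts with N8-C9 at 1.45 Å at the reactant end of the path, and the saddle point shows N8-C9 at 2.00 Å at the transition state. On this second distance, the forecast of 1.95 Å for N8-C9 is 0.05 Å shorter than the calculated value and counts as a hit.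

How high is the climb? By way of convention, unless something else is named, an energy here is an electronic energy at ωB97M-V/def2-TZVP on geometries from B3LYP-D3(BJ)/def2-SVP in the gas phase, and a barrier is counted from the minimum at the reactant end of the path. The computed path has a 39.5 kcal/mol barrier in electronic energy above the minimum at the reactant end of the path at ωB97M-V/def2-TZVP//B3LYP-D3(BJ)/def2-SVP in the gas phase. The blind forecast of 29.0 kcal/mol for the barrier in electronic energy above the minimum at the reactant end of the path at ωB97M-V/def2-TZVP//B3LYP-D3(BJ)/def2-SVP in the gas phase lies 10.5 kcal/mol under the calculated value. The product side is reached with a reaction energy of -5.2 kcal/mol in electronic energy between the minima at the two ends of the path at ωB97M-V/def2-TZVP//B3LYP-D3(BJ)/def2-SVP in the gas phase.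

Where on the path does the saddle point stand? For what comes now, the bond orders are of Wiberg's kind, in the IAO basis and the charges are IAO charges, at B3LYP-D3(BJ)/def2-SVP. In the calculation C2-C7 has covered 40% of the way to its product bond order at the transition state, and N8-C9 has covered 53% of the way to its product bond order. Across the pair, the two forming and breaking bonds have made 46% of their change in bond order on average. Concerning the position, the blind forecast that the transition state would be central holds: the transition state is central.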